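A: The forecaster saw only the drawn structures, the list of bonds that change, the level and the medium. It saw no energy, no length and no bond order from the calculation.

B: And the structures themselves?

A: The reactant is `C/[CH:5]=[C:9](N)\[CH:3]=[CH:4]/N` and the product is `C[CH:5]1[CH:4](N)[CH:3]=[C:9]1N`. The chain runs from C5 through C9 and C3 to C4. C5 bears a methyl group, C9 an amino group, C4 a second amino group.

B: What has to happen?

A: C4-C5 forms, and that closes a ring of four atoms. C9-C5 drops to a single bond, C9-C3 rises to a double bond, and C3-C4 drops to a single bond. No bond is broken.

B: How did the forecaster argue toward a barrier?

A: The forecaster reasoned that closing an open chain to a small ring should be costly. It thought that the cost of the ring would be paid at the saddle point while the new bond would give back only part of its worth. The forecaster held that the amino group on C4 would ease the closure, and that the one on C9 would help less. It expected the methyl group on C5 to get in the way of C4 and its amino group. On balance the forecaster expected a value somewhat under that of an unsubstituted closure.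

B: And the look of the saddle point?

A: The forecaster assumed that the step would cost energy overall. It concluded that the transition state should look like the product, and that the two chain ends would already have drawn close.

B: Then the geometry. Where are the chain ends?

A: The calculation gives C4-C5 measuring 2.30 Å at the transition state, against C4-C5 measuring 1.59 Å at the product end of the path.

B: How far has the bonding moved?

A: A word on terms: by bond order is meant the Wiberg bond order in the IAO basis, by charge the IAO charge, at B3LYP-D3(BJ)/def2-SVP. The calculation finds a C4-C5 bond order of 0.46 at the transition state, and C4-C5 has covered 47% of the way to its product bond order. Around the ring it gives a C9-C5 bond order of 1.25, a C9-C3 bond order of 1.46 and a C3-C4 bond order of 1.26.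

B: Do these changes come in separate phases?

A: According to the calculation, along the path the bonds change in one stage.

B: Does charge build up on the ends?

A: The calculation puts -0.25 e on C5 at the reactant end of the path and -0.01 e on C4. At the saddle point it puts -0.25 e on C5 at the transition state and 0.04 e on C4.

B: Now the energies. How are they counted?

A: The convention is this: barriers are counted from the minimum at the reactant end of the path; unless something else is named they are given in electronic energy, in the gas phase, at ωB97M-V/def2-TZVP//B3LYP-D3(BJ)/def2-SVP. The calculation gives a barrier of 54.1 kcal/mol in electronic energy above the minimum at the reactant end of the path at ωB97M-V/def2-TZVP//B3LYP-D3(BJ)/def2-SVP in the gas phase.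

B: Do the other functionals tell it differently?

A: By the calculation, on this one geometry the barrier in electronic energy above the minimum at the reactant end of the path in the gas phase comes to 51.1 kcal/mol at B3LYP-D3(BJ)/def2-SVP, 55.9 kcal/mol at M06-2X/def2-TZVP and 54.1 kcal/mol at ωB97M-V/def2-TZVP.

B: And the two ends of the path?

A: The calculation gives a reaction energy of 9.2 kcal/mol in electronic energy between the minima at the two ends of the path at ωB97M-V/def2-TZVP//B3LYP-D3(BJ)/def2-SVP in the gas phase.

B: Then the verdicts, one by one. The barrier?

A: On the height, the blind forecast of 38.0 kcal/mol for the barrier in electronic energy above the minimum at the reactant end of the path at ωB97M-V/def2-TZVP//B3LYP-D3(BJ)/def2-SVP in the gas phase came out 16.1 kcal/mol too low.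

B: The length of the new bond?

A: On the distance, the blind forecast of 2.12 Å for C4-C5 at the transition state came out 0.18 Å too short.

B: And the place of the saddle point along the path?

A: On that, the blind forecast that the transition state would be late does not hold: the transition state is central.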